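The question is which bonds are made and broken in `C[B:7](C)[C@@H:3]1[CH:6]=[CH:2][CH:4]=[C:1]1c1ccco1>>C[B:7](C)[C@H:6]1[CH:3]=[C:1](c2ccco2)[CH:4]=[CH:2]1`, and what barrier the calculation assigns to this step. The bond to be made is B7-C6 and the bond to be broken is B7-C3. The step drawn here, read from left to right, is a [1,5]-sigmatropic shift of a boryl group around a cyclopentadiene ring.

The reactant has a five-membered carbon ring whose atoms run C3, C6, C2, C4, C1 and back to C3. C3 is the one saturated ring atom and a stereocentre as drawn. It bears one hydrogen and the boryl group, and it is joined by single bonds to its ring neighbours C6 and C1. The boron atom B7 has three carbon neighbours: C3 and the carbons of two methyl groups. The two ring double bonds are drawn in C6-C2 and C4-C1. C6, C2 and C4 each bear one hydrogen. C1 bears no hydrogen; its substituent is a furan ring, attached through the carbon next to the furan oxygen.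

The boryl group passes from C3 to its ring neighbour C6, the ring atom on the side of C3 that does not carry the furan ring. In the same step, C3-C1 rises to a double bond and C2-C4 rises to a double bond, while C6-C2 drops to a single bond and C4-C1 drops to a single bond. No bond of the furan ring or of the methyl groups changes. New in the product is C6 as the saturated ring atom and stereocentre, bearing one hydrogen and the boryl group, with C3 now a doubly bonded ring carbon that bears one hydrogen.

The geometries come from B3LYP-D3(BJ)/def2-SVP; the barriers, electronic energies in the gas phase, count from the reactant at its lowest located minimum. Between B3LYP/def2-SVP and B3LYP-D3(BJ)/def2-SVP this step's barrier moves by +0.5 kcal/mol: from 4.2 kcal/mol to 4.7 kcal/mol. For that change the class's median is +0.1 kcal/mol over 44 steps computed alike; eight of ten lie between -0.9 kcal/mol and +0.8 kcal/mol; this step lies inside that span. The class's median move, +0.1 kcal/mol, is small: what counts on a next step of this class computed alike is the allowance: the barrier at B3LYP/def2-SVP with the median added came within 1.0 kcal/mol of the barrier at B3LYP-D3(BJ)/def2-SVP in eight of ten or more of these steps. For this step the sum is 4.3 kcal/mol and the barrier at B3LYP-D3(BJ)/def2-SVP 4.7 kcal/mol: 0.4 kcal/mol apart, within the allowance; taken as it is, the barrier at B3LYP/def2-SVP misses that at B3LYP-D3(BJ)/def2-SVP by 0.5 kcal/mol; this step is itself among the 44 steps counted.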